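Two molecules stand on the left of the drawing and one stands on the right: `COc1cc2c(c(OC(=O)[CH:2]=[CH2:8])c1C(=O)/C=C/c1ccc(OC(C)=O)cc1)CCC(C)(C)O2.Fc1ccc([C:7]#[N+:5][O-:6])cc1>>COc1cc2c(c(OC(=O)[C@@H:2]3[CH2:8][C:7](c4ccc(F)cc4)=[N:5][O:6]3)c1C(=O)/C=C/c1ccc(OC(C)=O)cc1)CCC(C)(C)O2`. As drawn, the step is a cycloaddition of a nitrile oxide to a terminal alkene. What can be read off before any number is brought in? In the substrate, C2 and C8 are the two carbons of the terminal alkene. C8 is the methylene end, and C2 carries the ester group. In the fluorophenyl nitrile oxide, C7 is bonded to the fluorophenyl ring and to N5, and N5 is bonded to O6. In the product, C8 is bonded to C7 and C2 is bonded to O6. These are the two new bonds, and C2, C8, C7, N5 and O6 now make up a ring.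

What could be said from the drawing? The forecaster saw the drawings, the bonds that change, the method and what was asked, and no number. The forecaster reasoned that C7 should bond to the terminal carbon C8 with the better overlap. It argued that C8 should carry the largest orbital coefficient and no substituent. That contact was expected to be the shorter one at the transition state. The forecaster thought that O6 should stand at a longer distance from C2. It judged that contact to be electronically less favoured.

And what about the height of the barrier? The forecaster reasoned that the nitrile oxide would have to bend at C7 and N5, and that this bending should be the main source of the barrier. It pictured the large substrate folding toward the incoming fluorophenyl ring, and it expected those contacts to stabilize the transition state. It judged the aryl ester a slightly better acceptor than an alkyl ester. The forecaster concluded that these effects should bring the barrier below that of small model partners.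

What does the calculation have to say on each of these questions? The source of both energies and geometries is a neural network potential named OrbMol v2. The potential mimics ωB97M-V/def2-TZVPD. Geometries and energies both carry a correction from a small network trained on like steps at the potential's target DFT level. Numbers mean gas-phase electronic energy, measured from the isolated molecules. How much energy separates the two sides? The calculation returns an energy change of -53.2 kcal/mol, between the separate, relaxed molecules of the two sides. How high is the barrier between them? The step needs a barrier that comes to 5.1 kcal/mol. The blind guess of 9.0 kcal/mol for the barrier came out 3.9 kcal/mol too high. The path started from a single initial conformer.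

How far have the bonds changed at the saddle point? GFN2-xTB yielded the Wiberg bond orders and the charges. The two new bonds show C8-C7 with a bond order of 0.29 at the transition state and C2-O6 with a bond order of 0.18. The bonds inherited from the reactants show C8-C2 with a bond order of 1.64, C7-N5 with a bond order of 2.05 and N5-O6 with a bond order of 1.40. What do the finished bonds measure, for scale? The product has C8-C7 measuring 1.50 Å in the path's last minimum and C2-O6 at 1.44 Å at the product end. And what are the distances at the saddle point? The computed structure has C8-C7 measuring 2.12 Å at the transition state. The forecast of 2.25 Å for C8-C7 proved 0.13 Å too long. For the other new bond, the same structure has C2-O6 at 2.29 Å in the transition structure. The forecast of 2.45 Å for C2-O6 was 0.16 Å too long.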